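Start with the groups at the reacting atoms in `CC(=O)[N-:2]/[N+:6](C)=[N:4]/C.C[C:8](C)=[CH2:5]>>CC(=O)[N:2]1[N:6](C)[N:4](C)[CH2:5][C:8]1(C)C`: an acetyl group sits on N2, a methyl group on N6 and another on N4, while C8 carries two methyl groups and C5 is a methylene end with two hydrogens.

As drawn, from left to right, this step is a 1,3-dipolar cycloaddition of an azimine to an alkene.

The azimine `C/[N:4]=[N+:6](\C)[N-:2]C(C)=O` is an open chain of three nitrogens, N2, N6 and N4, in that order. N2 carries the formal negative charge, N6 carries the formal positive charge, and a double bond joins N6 to N4. The alkene `[CH2:5]=[C:8](C)C` is isobutene, with its double bond between C8 and C5. The product `CC(=O)[N:2]1[N:6](C)[N:4](C)[CH2:5][C:8]1(C)C` is one neutral molecule built on a saturated five-membered ring of three nitrogens and two carbons, running N2, N6, N4, C5, C8 and back to N2. Two bonds are new on the product side: N4-C5 joins the end nitrogen N4 to the methylene carbon, and N2-C8 joins the acetyl-bearing nitrogen N2 to the carbon with the two methyl groups. N4-N6 drops to a single bond, and C5-C8 drops to a single bond. The formal charges on N2 and N6 are gone, and each ring nitrogen has three single bonds.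

Each reaction energy is taken between the separate, relaxed molecules of the two sides; electronic energies in the gas phase are used throughout; one set of geometries, optimised at B3LYP-D3(BJ)/def2-SVP, serves both levels.

The reaction energy of this step is -46.5 kcal/mol at M06-2X/def2-TZVP, -48.3 kcal/mol at ωB97M-V/def2-TZVP; that is a shift of -1.8 kcal/mol.

For this class (232 counted steps), the shift has its median at -2.1 kcal/mol; -2.6 kcal/mol to -1.2 kcal/mol holds eight of ten; this step, one of those counted, lies inside that span.

On a further step of the class, the class's rule gives that step's reaction energy at ωB97M-V/def2-TZVP as the one at M06-2X/def2-TZVP less 2.1 kcal/mol, usually to within 0.9 kcal/mol (how far that span reaches from its median); what the margin covers is the shift's spread among the counted steps, not the error of either level.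

Applied to this step, the rule turns -46.5 kcal/mol into -48.6 kcal/mol (less 2.1 kcal/mol); the value computed at ωB97M-V/def2-TZVP is -48.3 kcal/mol; the two values lie 0.3 kcal/mol apart, inside the margin.

How often such an estimate holds was counted on some computed cases of the class; for further cases it may hold less often.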